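Which bonds have to be made and broken between the labelled atoms in `C/[N+:4]([CH2-:9])=[CH:6]/C#N.COC(=O)[CH:2]=[CH2:3]>>COC(=O)[C@@H:2]1[CH2:9][N:4](C)[C@H:6](C#N)[CH2:3]1`? The step drawn here, read from left to right, is a 1,3-dipolar cycloaddition of an azomethine ylide to an alkene. Two bonds have to be made, C6-C3 and C9-C2, and no bond breaks outright. The ylide `[CH2-:9]/[N+:4](C)=[CH:6]\C#N` has its formal negative charge on C9, a methylene end, and its formal positive charge on N4, which also bears a methyl group. C6, the other end of the ylide, bears a cyano group and one hydrogen and is drawn with a double bond to N4. The alkene `[CH2:3]=[CH:2]C(=O)OC` is methyl acrylate: C2 bears the methyl ester group and one hydrogen, and C3 is its unsubstituted methylene end. C3-C2 drops to a single bond, and the carbon-nitrogen double bond at C6 is a single bond in the product. The product `COC(=O)[C@H:2]1[CH2:3][C@@H:6](C#N)[N:4](C)[CH2:9]1` is a neutral pyrrolidine, with both formal charges gone: its five-membered ring runs C2, C9, N4, C6, C3. The ester group on C2 and the cyano group on C6 stand on ring atoms separated by C3, and the drawing fixes C2 and C6 as stereocentres. Both reaction energies are taken between the separate, relaxed molecules of the two sides, the reactant side's energy being taken off the product side's; the class is one in which two molecules become one; a single level serves throughout, B3LYP-D3(BJ)/def2-SVP in the gas phase, for geometries and harmonic frequencies too; each species counts as an ideal gas at 1 atm, 298.15 K. For this step the calculation gives a reaction energy of -56.7 kcal/mol in electronic energy and of -37.5 kcal/mol in free energy: its correction is +19.2 kcal/mol. The entropy term alone comes to +15.4 kcal/mol: the product is one molecule where two moved and turned freely, and that motion is now vibration; beside the entropy term stands +3.8 kcal/mol of zero-point energy and thermal enthalpy. Over all 22,021 computed steps in which two molecules become one, whatever their class, none larger than 28 non-hydrogen atoms, around a median of +18.1 kcal/mol, four in five of the corrections lie from +16.1 kcal/mol to +19.7 kcal/mol; without a class to go by, the estimate is the electronic reaction energy plus 18.1 kcal/mol, give or take 2.0 kcal/mol. The margin is too narrow for some kinds of joining, though, whose correction is only about 15 kcal/mol. Counting this class alone, 449 steps give a median correction of +18.7 kcal/mol, four in five between +17.6 kcal/mol and +19.7 kcal/mol; this step lies inside that range. To estimate the reaction energy in free energy of a further step of this class, add 18.7 kcal/mol to its electronic reaction energy and allow 1.1 kcal/mol, that range's farthest reach from its median; the two margins come from how far the corrections scatter; the error of the level itself is in neither. For this step the count of molecules alone leads to -38.6 kcal/mol, the calculation to -37.5 kcal/mol: a gap of 1.1 kcal/mol, inside the count's margin of 2.0 kcal/mol. The class's rule on this step: -56.7 kcal/mol plus 18.7 kcal/mol gives -38.0 kcal/mol, 0.5 kcal/mol from the computed -37.5 kcal/mol, inside the class's margin of 1.1 kcal/mol; here the class's rule comes nearer.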